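In `CO[C@H:7]1[CH:4]=[CH:9][CH2:6][S:5]1(=O)=O>>CO/[CH:7]=[CH:4]/[CH:9]=[CH2:6].O=[S:5]=O`, the ring of the reactant carries a methoxy group on C7 and a methylene group at C6, the two ring carbons bonded to S5, and S5 itself bears two oxo oxygens. As drawn, from left to right, this step is a cheletropic loss of sulfur dioxide from a 3-sulfolene to a diene. The reactant is a five-membered cyclic sulfone, and its one ring double bond is C4-C9. The product side holds two molecules: the open-chain diene `[CH2:6]=[CH:9]/[CH:4]=[CH:7]/OC`, with its methoxy group at a chain end, and sulfur dioxide, `O=[S:5]=O`. C7-S5 and C6-S5 break, and S5 with its two oxygens makes up the second molecule. No new pair of atoms is joined in the drawing: C7-C4 rises to a double bond, C9-C6 rises to a double bond, and C4-C9 drops to a single bond. C7, a stereocentre in the reactant as drawn, is an alkene carbon on the product side, where the C7-C4 double bond is drawn trans. C6 is the methylene end of the diene. The level is B3LYP-D3(BJ)/def2-SVP in the gas phase, for geometries and harmonic frequencies too; a reaction energy here is the product side's energy less the reactant side's, taken between the separate, relaxed molecules of the two sides; the class is one in which one molecule becomes two. For this step the calculation gives a reaction energy of 0.7 kcal/mol in electronic energy and of -2.5 kcal/mol with zero-point energy: its correction is -3.2 kcal/mol. The correction is a change in zero-point energy, the energy that every vibration keeps even at absolute zero: where one molecule splits, some of its vibrations turn into translation and rotation of the two parts, which takes from the product side's zero-point energy. Leaving the class aside and counting all 8,144 computed steps in which one molecule becomes two, none larger than 24 non-hydrogen atoms, the median of the corrections is -3.8 kcal/mol and four in five fall between -5.0 kcal/mol and -2.4 kcal/mol; for any such step of a class not counted here: take 3.8 kcal/mol off its electronic reaction energy; margin 1.4 kcal/mol. Set apart as this class, 493 counted steps show a median correction of -3.5 kcal/mol, with -3.8 kcal/mol to -3.2 kcal/mol for four in five; this step's own correction lies at the upper end of that range. To estimate the reaction energy with zero-point energy of a further step of this class, take 3.5 kcal/mol off its electronic reaction energy and allow 0.3 kcal/mol (how far that range reaches from its median); the two margins come from how far the corrections scatter; the error of the level itself is in neither. The coarser rule, worked on this step, gives -3.1 kcal/mol where the calculation has -2.5 kcal/mol: 0.6 kcal/mol apart, inside the coarser rule's margin of 1.4 kcal/mol. By the class's rule the estimate is 0.7 kcal/mol less 3.5 kcal/mol, or -2.8 kcal/mol: a gap of 0.3 kcal/mol to the computed -2.5 kcal/mol, inside that rule's margin of 0.3 kcal/mol; on this step the class's rule is the closer of the two. With the geometries unchanged, a better level, ωB97M-V/def2-TZVP, gives this step an electronic reaction energy of +10.5 kcal/mol. With zero-point energy that makes +7.3 kcal/mol, which is uphill, not downhill.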